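Start with the groups you can see on and next to the reacting atoms, here in the reaction as drawn: `C1CC1[N+:7](=[CH2:1])[O-:5].FC(F)(F)[N:3]=[CH2:4]>>FC(F)(F)[N:3]1[CH2:1][N:7](C2CC2)[O:5][CH2:4]1`. As drawn, from left to right, this step is a 1,3-dipolar cycloaddition of a nitrone to an imine.

What does the left-hand molecule carry? Its nitrogen, N7, bears a cyclopropyl group, a three-membered carbon ring joined to N7 through one of its carbons. N7 also holds O5 by a single bond and C1 by a double bond. You will see a formal positive charge on N7 and a formal negative charge on O5. C1 is a methylene end: beyond N7, it carries two hydrogens.

And the other molecule? Here N3 bears the trifluoromethyl group, and a double bond joins N3 to C4, a second methylene end with two hydrogens of its own. In both molecules, then, the group beyond hydrogen sits on nitrogen, and the two reacting carbons carry hydrogen alone.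

Which bonds change? Read the labels across the arrow. C1 meets N3, and C1-N3 is a new bond. O5 meets C4, and O5-C4 is a new bond. That makes two bonds that form, and nothing in the drawing breaks. C1-N7 drops to a single bond, and N3-C4 drops to a single bond.

What is new in the product? It has a five-membered ring of N3, C1, N7, O5 and C4, and it is drawn with formal charges gone from N7 and O5. N3 now holds C1, C4 and the trifluoromethyl group. N7 holds C1, O5 and the cyclopropyl group. O5 links N7 to C4.

Both barriers are electronic energies in the gas phase, counted from the separated molecules, on geometries from B3LYP-D3(BJ)/def2-SVP. This step's numbers are for its exo transition state, which lies above the endo one. -0.4 kcal/mol: by so much this step's barrier moves from M06-2X/def2-TZVP, 5.3 kcal/mol, to ωB97M-V/def2-TZVP, 4.9 kcal/mol. Of its class 56 steps are computed alike: for them that move has a median of -0.7 kcal/mol, and eight of ten lie between -1.1 kcal/mol and -0.2 kcal/mol: this step lies inside that span. A next step of this class computed alike: its barrier at M06-2X/def2-TZVP plus the class's median, give or take 0.5 kcal/mol, is what to expect at ωB97M-V/def2-TZVP: it held in eight of ten or more of these steps. On this step itself 5.3 kcal/mol with the median added gives 4.6 kcal/mol, 0.3 kcal/mol from the 4.9 kcal/mol at ωB97M-V/def2-TZVP: within that allowance; with nothing added the two barriers lie 0.4 kcal/mol apart; this step is itself among the 56 steps counted.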